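We begin by writing the step across the top of the board: `CC(C)[C:3]#[N+:9][O-:6].CO[C:8]#[CH:4]>>CO[c:8]1[c:3](C(C)C)[n:9][o:6][cH:4]1`. The step drawn here, read from left to right, is a 1,3-dipolar cycloaddition of a nitrile oxide to an alkyne. Partner A is `CC(C)[C:3]#[N+:9][O-:6]`, which bears C3, O6 and N9, and partner B is `[CH:4]#[C:8]OC`, which bears C4 and C8.

The forecaster reasoned that two pi bonds should turn into two sigma bonds here. It reasoned that the step should therefore be strongly exothermic. That was expected to place the transition state early on the path, with both forming bonds still long.

For the barrier the forecaster argued from the substituents. The methoxy group on C8 was thought to make the alkyne electron-rich and to place its donor character on the terminal carbon C4. The forecaster judged C3 to be the electrophilic end of the dipole. It concluded that joining C3 to C8 and O6 to C4 should be the less well matched pairing. The barrier was expected to lie somewhat above that of the complementary orientation. The forecaster also expected the isopropyl group on C3 to sit near the methoxy group, and that too should add to the cost. The forecaster judged the addition to be fairly easy all the same, and it reasoned its way to one figure for the barrier.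

For the forming bonds the forecaster reasoned that the carbon-carbon bond should be the more advanced one. It reasoned that C3 should be the reactive end of the dipole and that O6 should be a poorer bond former at long range. The methoxy group on C8 was thought to reduce that imbalance a little without reversing it. The forecaster concluded that C3-C8 should be the shorter of the two at the saddle point and O6-C4 the longer.

Let us mark up the drawing before we take any number. C3 bears the isopropyl group, C8 bears the methoxy group and C4 bears a hydrogen. Two bonds form, C3-C8 and O6-C4. In the product C3 is joined to C8 and N9, O6 is joined to N9 and C4, and a five-membered ring stands closed.

Now we turn to the optimised saddle point and take the carbon-carbon contact. This structure has C3-C8 at 2.18 Å at the transition state. For this distance, the forecast of 2.20 Å for C3-C8 was 0.02 Å too long, which counts as a hit. The other forming bond appears with O6-C4 at 2.40 Å. The forecast of 2.32 Å for O6-C4 was 0.08 Å too short, which counts as a hit. For scale, the finished ring has C3-C8 at 1.44 Å at the product end of the path and O6-C4 at 1.35 Å.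

Distances alone leave us wanting a measure of bonding, so we write down a definition. The bond orders are of Wiberg's kind, in the IAO basis and the charges are IAO charges, at B3LYP-D3(BJ)/def2-SVP. The calculation assigns C3-C8 with a bond order of 0.26 at the transition state and O6-C4 with a bond order of 0.20. Among the bonds already present, the saddle point has N9-O6 with a bond order of 1.42, C3-N9 with a bond order of 2.13 and C8-C4 with a bond order of 2.50. C3-C8 has covered 22% of the way to its product bond order, and O6-C4 has covered 17% of the way to its product bond order. On average the two forming bonds stand at 20% of their change in bond order. The blind forecast that the transition state would be early holds: the saddle point is early. Across the pair, partner A has given up 0.03 e of charge at the transition state, and partner B has taken up 0.03 e of charge at the transition state.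

Now we need energies, and with them a convention. What follows is electronic energy at ωB97M-V/def2-TZVP on geometries from B3LYP-D3(BJ)/def2-SVP in the gas phase, with each barrier counted from the separated molecules, wherever nothing else is named. What does it cost to bring the two molecules into this geometry? The 15.7 kcal/mol of electronic energy to distort partner A, the 7.5 kcal/mol of electronic energy to distort partner B and the electronic interaction energy of -13.4 kcal/mol between them add up to the barrier of 9.8 kcal/mol in electronic energy above the separated molecules at B3LYP-D3(BJ)/def2-SVP in the gas phase. Between the partners, the electronic distortion energy of partner B at B3LYP-D3(BJ)/def2-SVP in the gas phase, 7.5 kcal/mol, is smaller than that of partner A, 15.7 kcal/mol.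

What about the step from end to end? The calculation arrives at a reaction energy of -87.4 kcal/mol at ωB97M-V/def2-TZVP//B3LYP-D3(BJ)/def2-SVP in the gas phase, in electronic energy, between the separate, relaxed molecules of the two sides.

What happens when a continuum surrounds the reacting pair? At B3LYP-D3(BJ)/def2-SVP, in electronic energy, the SMD (solvation model based on density) continuum model of toluene in place of the gas phase raises the barrier, counted from the separated molecules, by 1.8 kcal/mol. At B3LYP-D3(BJ)/def2-SVP, in electronic energy, the SMD (solvation model based on density) continuum model of acetonitrile in place of the gas phase raises the barrier, counted from the separated molecules, by 2.7 kcal/mol.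

That leaves the height of the barrier itself, the number we have been walking toward. One set of structures, the saddle point and the minima on both sides as optimised at B3LYP-D3(BJ)/def2-SVP, gives a barrier in electronic energy above the separated molecules in the gas phase of 9.8 kcal/mol at B3LYP-D3(BJ)/def2-SVP, 15.6 kcal/mol at M06-2X/6-311+G(d,p), 17.7 kcal/mol at M06-2X/def2-TZVP, 15.6 kcal/mol at ωB97X-D/6-311+G(d,p) and 14.6 kcal/mol at ωB97M-V/def2-TZVP. The blind forecast of 14.0 kcal/mol for the barrier in electronic energy above the separated molecules at ωB97M-V/def2-TZVP//B3LYP-D3(BJ)/def2-SVP in the gas phase was 0.6 kcal/mol too low, which counts as a hit.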